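On seeing the structures, the forecaster thought of a ring of six atoms passing electrons round. Let me put those structures in front of you, so that you can follow. The reactant is `C[C:5]12N([C:8]1=[CH2:1])[CH:3]2[OH:2]`, the product `C[C:5]1=[C:8]([CH3:1])N1[CH:3]=[O:2]`. In the reactant two three-membered rings share the bond between C5 and the nitrogen, C3 carries a hydroxyl group, and C8 carries an exocyclic methylene group, C1. What has to happen? C5-C3 breaks, O2-H2 breaks, and C1-H2 forms. On the drawing C3-O2 rises to a double bond, C5-C8 rises to a double bond, and C1-C8 drops to a single bond. The product keeps one three-membered ring and has a formyl group on nitrogen.

How did the forecaster weigh this? The forecaster reasoned that opening the fused bicycle and making a carbon-oxygen double bond would push the barrier down. Against that, the forecaster argued that the unsaturated three-membered nitrogen ring of the product would be an unfavourable thing to build. It reasoned as well that moving a hydrogen from oxygen to carbon through a cyclic array would carry a cost of its own. Weighing these, the forecaster expected a barrier somewhat under what it thought usual for a shift of this type. The forecaster thought the ring bond weak, so it expected C5-C3 to be clearly stretched at the saddle point. It expected the hydrogen to be roughly midway in its transfer, with O2-H2 lengthened accordingly. The forecaster concluded that the geometry would look neither like the reactant nor like the product.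

Now to the calculation, and geometry comes before energy. At the saddle point the reacting atoms form a ring of six atoms, namely H2, O2, C3, C5, C8 and C1. Take the ring bond. The optimised structures show a C5-C3 distance of 1.48 Å at the reactant end of the path and a C5-C3 distance of 2.11 Å at the transition state. On this length, the forecast of 2.00 Å for C5-C3 came out 0.11 Å too short, which counts as a hit. What about the hydroxyl hydrogen? For it you find an O2-H2 distance of 0.97 Å at the reactant end of the path and an O2-H2 distance of 1.18 Å at the transition state. The forecast of 1.25 Å for O2-H2 came out 0.07 Å too long, which counts as a hit. On the far side of the transfer the hydrogen meets C1, with a C1-H2 distance of 1.53 Å and a C1-H2 distance of 1.10 Å at the product end of the path.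

How far have the bonds come? A word on the measure: bond orders are Wiberg bond orders in the IAO basis and charges are IAO charges, at B3LYP-D3(BJ)/def2-SVP. By that measure C5-C3 has made 74% of its change in bond order at the transition state, while O2-H2 has made 41% of its change in bond order. For the new bond to carbon, C1-H2 has made 34% of its change in bond order. Averaging is the next thing to ask for, and the three forming and breaking bonds have made 50% of their change in bond order on average. That brings you to the place of the saddle point on the path: the blind forecast that the transition state would be central holds: the transition state is central.

And how high is the climb? The convention comes before the number: what follows is electronic energy at ωB97M-V/def2-TZVP on geometries from B3LYP-D3(BJ)/def2-SVP in the gas phase wherever nothing else is named, with each barrier counted from the minimum at the reactant end of the path. The two other functionals come before the reference one. On the geometry's own functional there is a barrier of 43.3 kcal/mol in electronic energy above the minimum at the reactant end of the path at B3LYP-D3(BJ)/def2-SVP in the gas phase. A second functional yields a barrier of 50.0 kcal/mol in electronic energy above the minimum at the reactant end of the path at M06-2X/def2-TZVP//B3LYP-D3(BJ)/def2-SVP in the gas phase. The two ends of the path are separated by a -0.1 kcal/mol reaction energy in electronic energy between the minima at the two ends of the path at ωB97M-V/def2-TZVP//B3LYP-D3(BJ)/def2-SVP in the gas phase. The reference calculation arrives at a barrier of 48.2 kcal/mol in electronic energy above the minimum at the reactant end of the path at ωB97M-V/def2-TZVP//B3LYP-D3(BJ)/def2-SVP in the gas phase. Set against it, the blind forecast of 28.0 kcal/mol for the barrier in electronic energy above the minimum at the reactant end of the path at ωB97M-V/def2-TZVP//B3LYP-D3(BJ)/def2-SVP in the gas phase came out 20.2 kcal/mol too low.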